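In `c1ccc([C:4]#[N+:6][S-:1])cc1.Clc1ccc([C:2]#[CH:3])cc1>>Clc1ccc(-[c:2]2[c:4](-c3ccccc3)[n:6][s:1][cH:3]2)cc1`, a phenyl ring sits on C4, which is joined by a triple bond to N6, and N6 in turn is bonded to S1. The formal charges stand on this chain: plus on N6, minus on S1. In the other partner a chlorophenyl ring, with the chlorine para to the alkyne, sits on C2, and C2 is joined by a triple bond to C3, which carries one hydrogen and no other group. Each new bond in the drawing ties an end of one partner to an end of the other. C4-C2 forms between the two carbons that bear the rings, and S1-C3 forms between the sulfur and the carbon that bears the hydrogen. The product as drawn holds a five-membered ring with one sulfur, one nitrogen and three carbons. On that ring C4 and C2 are neighbours and carry the phenyl and the chlorophenyl ring, C3 keeps its hydrogen, and S1 stands between N6 and C3.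

The step drawn here, read from left to right, is a 1,3-dipolar cycloaddition of a nitrile sulfide to an alkyne.

The drawing settles which atoms end up bonded to which; the energies and the position of the transition state along the path have to come from the calculation. In what follows, here the level is B3LYP-D3(BJ)/def2-SVP in the gas phase, energies are told in electronic energy and a barrier is measured from the complex of the two partners, save where something else is named. For the bonds, the charges are IAO charges and the bond orders are of Wiberg's kind, in the IAO basis.

The atoms to look at are C4 with C2 and S1 with C3, the pairs of the two new bonds. At 2% of the stretch of the path in which the bonds change, the electronic energy at B3LYP-D3(BJ)/def2-SVP in the gas phase is 9.7 kcal/mol above the complex of the two partners, with C4-C2 at 2.77 Å (bond order 0.04), S1-C3 at 2.75 Å (0.11).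

Where does the transition state lie? The transition state comes at 30% of the stretch of the path in which the bonds change.

How high is the barrier? The calculation finds a barrier of 15.8 kcal/mol in electronic energy above the complex of the two partners at B3LYP-D3(BJ)/def2-SVP in the gas phase. Right beside it stands a barrier of 17.3 kcal/mol in electronic energy above the complex of the two partners at ωB97M-V/def2-TZVP//B3LYP-D3(BJ)/def2-SVP in the gas phase.

How far have the two forming bonds come at that saddle point? The two forming bonds have made 22% of their change in bond order at the transition state, on average: by that measure (under 40% early, over 60% late) it is early; where it lies on the way, in per cent of the stretch, is another measure. Along the path the bonds change in one stage.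

The view now turns once more to C4-C2 and S1-C3, the bonds that close the ring. At 77% of the stretch of the path in which the bonds change, the electronic energy at B3LYP-D3(BJ)/def2-SVP in the gas phase is 24.3 kcal/mol below the complex of the two partners, with C4-C2 at 1.72 Å (bond order 0.92), S1-C3 at 2.09 Å (0.94).

The point at 77% of that stretch is not the path's end: its energy stands 42.5 kcal/mol above the minimum at the product end of the path. The calculation gives a reaction energy that comes to -66.8 kcal/mol in electronic energy between the minima at the two ends of the path at B3LYP-D3(BJ)/def2-SVP in the gas phase. On the same geometries the more reliable ωB97M-V/def2-TZVP gives this step a reaction energy of -76.9 kcal/mol.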